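`FC(F)(F)[C:6]([CH:2]=[C:3]=[O:8])=[O:7].CS[C:4]#[CH:9]>>CS[c:4]1[o:7][c:6](C(F)(F)F)[cH:2][c:3](=[O:8])[cH:9]1`

`C[C:6](=[O:7])[CH:2]=[C:3]=[O:8].CS[C:4]#[CH:9]>>CS[c:4]1[o:7][c:6](C)[cH:2][c:3](=[O:8])[cH:9]1`

Each of the two reactions drawn here, read from left to right, is a [4+2] cycloaddition of an alpha-oxoketene with an alkyne to a 4H-pyran-4-one.

Same in both reactions: one partner is a terminal alkyne, with a methylthio group on C4 and a hydrogen on C9. The other partner holds a ketene unit, with C2 doubly bonded to C3 and C3 doubly bonded to O8. C2 is also joined to the ketone carbon C6, which is doubly bonded to O7. The chain O7, C6, C2, C3 is what takes up the alkyne. Two bonds form: O7-C4 and C3-C9. No bond breaks. O7-C6 drops to a single bond, C2-C3 drops to a single bond, C6-C2 rises to a double bond, and the triple bond C4-C9 ends as a double bond.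

The one group that is changed sits on C6: a trifluoromethyl group in the trifluoromethyl member, a methyl group in the methyl member. C6 takes part in neither new bond, but it is directly bonded to O7, an atom of the new bond O7-C4, and its own bonds to O7 and C2 change order.

Each product has one new six-membered ring. It is a pyranone with O7 as the ring oxygen, O8 as the carbonyl oxygen on C3, the methylthio group on C4, the changed group on C6, and hydrogens on C2 and C9.

A gap is called only where it is larger than 1.0 kcal/mol; the numbers compared are electronic energies in the gas phase; the geometries come from B3LYP-D3(BJ)/def2-SVP for both levels; for either member a barrier is the height above the separated molecules.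

For the trifluoromethyl member the barrier at M06-2X/def2-TZVP is 9.5 kcal/mol, for the methyl member it is 13.5 kcal/mol: the two lie 4.0 kcal/mol apart, and the trifluoromethyl member has the lower barrier.

At ωB97M-V/def2-TZVP the barrier is 9.8 kcal/mol for the trifluoromethyl member and 13.7 kcal/mol for the methyl member, a gap of 3.9 kcal/mol with the trifluoromethyl member as the lower.

The trifluoromethyl member's barrier moves by +0.3 kcal/mol from M06-2X/def2-TZVP to ωB97M-V/def2-TZVP, the methyl member's by +0.2 kcal/mol; the gap, the methyl member's barrier less the trifluoromethyl member's, goes from +4.0 kcal/mol to +3.9 kcal/mol: a move of 0.1 kcal/mol.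

Among 333 counted pairs that 229 reactions of the class form, a gap moves by 0.3 kcal/mol in the median where a barrier moves by 0.9 kcal/mol (sizes alone), and by 0.5 kcal/mol or less in eight pairs of ten; 231 of the pairs have a gap that is called at M06-2X/def2-TZVP: at ωB97M-V/def2-TZVP the order is kept in 212 of these, turned round in none and too close to call in 19; the count holds this pair too.

If a further pair of this class is in question, the gap at ωB97M-V/def2-TZVP is usually found within 0.5 kcal/mol of the gap at M06-2X/def2-TZVP; a barrier by itself moves by 0.9 kcal/mol in the median, at least twice as far as a gap (0.3 kcal/mol); these numbers are on the change of level alone, not on how true either level is.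

Here the gap moves by 0.1 kcal/mol and so lies within the 0.5 kcal/mol that eight of ten keep; the trifluoromethyl member has the lower barrier at M06-2X/def2-TZVP and at ωB97M-V/def2-TZVP alike: the order holds.

How often such an estimate holds was counted on some computed cases of the class; for further cases it may hold less often.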